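The ring in which the bonds change is the thing to pin down at the outset, and the drawn reaction is where to read it: `CC(=O)O/[CH:4]=[CH:5]\[CH:2]=[CH2:1].FC(F)C[CH:9]=[O:8]>>CC(=O)O[C@H:4]1[CH:5]=[CH:2][CH2:1][O:8][C@H:9]1CC(F)F`. At the saddle point the reacting atoms form a ring of six, made up of C1, C2, C5, C4, C9 and O8, and this transition state is exo. What does the drawing itself settle? C4 bears the acetate oxygen, C1 is the methylene end of the chain, C9 is the carbonyl carbon of the aldehyde, and O8 is its oxygen. Two bonds form: C4-C9 and C1-O8. C5-C2 rises to a double bond, while C4-C5, C2-C1 and C9-O8 each drop to a single bond. As drawn, from left to right, this step is a hetero-Diels-Alder reaction of a diene with a heterodienophile.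

The drawing settles no energy. The saddle point and the minima on both sides were optimised at B3LYP-D3(BJ)/def2-SVP, and every other level named here is a single point on those geometries. What, then, does the barrier come to at each level, and what does the reaction energy come to?

The level is B3LYP-D3(BJ)/def2-SVP in the gas phase, the energies are given in electronic energy and a barrier is counted from the separated molecules, unless something else is named. The geometry's own level comes to the question with a barrier that comes to 24.0 kcal/mol in electronic energy above the separated molecules at B3LYP-D3(BJ)/def2-SVP in the gas phase. A single point with the same basis set returns a barrier that comes to 34.5 kcal/mol in electronic energy above the separated molecules at B3LYP/def2-SVP//B3LYP-D3(BJ)/def2-SVP in the gas phase. Two further single points stand on those geometries, each with a name of its own. One of them returns a barrier that comes to 29.5 kcal/mol in electronic energy above the separated molecules at M06-2X/6-311+G(d,p)//B3LYP-D3(BJ)/def2-SVP in the gas phase. The other returns a barrier that comes to 34.5 kcal/mol in electronic energy above the separated molecules at ωB97X-D/def2-TZVP//B3LYP-D3(BJ)/def2-SVP in the gas phase.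

Now the two ends of the path: what separates the molecules on the left of the arrow from the ring on the right? The geometry's own level answers with a reaction energy of -27.4 kcal/mol in electronic energy between the separate, relaxed molecules of the two sides at B3LYP-D3(BJ)/def2-SVP in the gas phase. The single point with the same basis set has a reaction energy of -19.8 kcal/mol in electronic energy between the separate, relaxed molecules of the two sides at B3LYP/def2-SVP//B3LYP-D3(BJ)/def2-SVP in the gas phase. The next single point has a reaction energy of -30.3 kcal/mol in electronic energy between the separate, relaxed molecules of the two sides at M06-2X/6-311+G(d,p)//B3LYP-D3(BJ)/def2-SVP in the gas phase. The remaining one has a reaction energy of -27.2 kcal/mol in electronic energy between the separate, relaxed molecules of the two sides at ωB97X-D/def2-TZVP//B3LYP-D3(BJ)/def2-SVP in the gas phase.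

One thing remains to be asked of the barriers: how large is each shift, taken level by level? What does the dispersion term do here? At B3LYP-D3(BJ)/def2-SVP, in electronic energy, the D3(BJ) dispersion term lowers the barrier, counted from the separated molecules, by 10.5 kcal/mol. Then the two remaining single points, in the same order. Set against B3LYP-D3(BJ)/def2-SVP, M06-2X/6-311+G(d,p)//B3LYP-D3(BJ)/def2-SVP raises the barrier, counted from the separated molecules, by 5.5 kcal/mol; both barriers are in electronic energy in the gas phase. Finally, set against B3LYP-D3(BJ)/def2-SVP, ωB97X-D/def2-TZVP//B3LYP-D3(BJ)/def2-SVP raises the barrier, counted from the separated molecules, by 10.5 kcal/mol; both barriers are in electronic energy in the gas phase.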